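On the left of `CCC[CH2:6][OH:8].COC[N:4]=[CH2:9]>>CCC[CH:6]=[O:8].COC[NH:4][CH3:9]`, C6 carries a propyl chain, the hydrogen H6 and the oxygen O8, and O8 holds H8. In the partner, N4 carries a methoxymethyl group and is double-bonded to the methylene end C9. On the right, C6 and O8 form a carbonyl group at the end of the same propyl chain, while C9 has become a methyl group on N4, which now holds the former H8 and keeps its methoxymethyl group. Neither partner contains a ring, and no third molecule stands in the scheme.

Two bonds form, H6-C9 and H8-N4, and two break, H6-C6 and O8-H8. C6-O8 rises to a double bond and C9-N4 drops to a single bond. H6 thus travels from carbon to carbon, and H8 from oxygen to nitrogen. The alcohol loses both hydrogens and the imine gains both. The step drawn here, read from left to right, is an uncatalysed transfer of two hydrogens from an alcohol to an imine.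

The drawing leaves three things open: where on the path the transition state lies, how high it stands, and how far each of the four bonds has come there. For what comes next, here the level is B3LYP-D3(BJ)/def2-SVP in the gas phase, energies are told in electronic energy and a barrier is measured from the complex of the two partners, save where something else is named. Likewise, charges are IAO charges and bond orders are Wiberg bond orders in the IAO basis.

Where does the transition state lie? 49% of the stretch of the path in which the bonds change lies before the transition state. What lengths and bond orders do the bonds around H6 and H8 have at that point? Once 49% of the stretch of the path in which the bonds change lies behind, the electronic energy at B3LYP-D3(BJ)/def2-SVP in the gas phase has come to 28.6 kcal/mol above the complex of the two partners; H6-C9 measures 1.53 Å (bond order 0.32), H8-N4 measures 1.19 Å (0.54), H6-C6 measures 1.25 Å (0.61), O8-H8 measures 1.30 Å (0.35). Is this transition state early, central or late? Early or late is judged here by the bond orders: on average the four forming and breaking bonds have come 46% of their way at the transition state (early under 40%, late over 60%), which makes it central; the place on the way, in per cent of the stretch, is a second measure.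

How high is the barrier? The calculation arrives at a barrier that comes to 28.6 kcal/mol in electronic energy above the complex of the two partners at B3LYP-D3(BJ)/def2-SVP in the gas phase. Beside it stands a barrier that comes to 35.2 kcal/mol in electronic energy above the complex of the two partners at ωB97M-V/def2-TZVP//B3LYP-D3(BJ)/def2-SVP in the gas phase. The path runs in one stage.

The next point to look at concerns the same atoms, with H6 between C6 and C9 and H8 between O8 and N4. Once 94% of the stretch of the path in which the bonds change lies behind, the electronic energy at B3LYP-D3(BJ)/def2-SVP in the gas phase has come to 3.7 kcal/mol above the complex of the two partners; H6-C9 measures 1.12 Å (bond order 0.88), H8-N4 measures 1.02 Å (0.84), H6-C6 measures 1.86 Å (0.07), O8-H8 measures 1.74 Å (0.06). From the point at 94% of that stretch the energy has 12.1 kcal/mol yet to fall to the minimum at the product end of the path. The calculation finds a reaction energy of -8.4 kcal/mol in electronic energy between the minima at the two ends of the path at B3LYP-D3(BJ)/def2-SVP in the gas phase.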